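Trust nothing that cannot be read off the structures, and begin at the reactant end of the path, with the reaction as drawn: `CCC/[CH:4]=[CH:3]/[CH2:9][SiH2:6]C>>CCC[C@@H:4]([CH:3]=[CH2:9])[SiH2:6]C`.

Read the left side atom by atom. Si6 is a silicon carrying two hydrogens and a methyl group, and its fourth bond goes to C9, a methylene carbon. C9 is bonded to C3, and C3 is joined by a double bond to C4, which carries a hydrogen and a propyl group. Now the right side. Si6 keeps its methyl group and its two hydrogens, but its partner in the chain is C4. C4 is bonded to C3, to the propyl group, to a hydrogen and to Si6, four different groups, and C3 is joined by a double bond to C9, a terminal methylene end. C3 is bonded to both C4 and C9 on both sides of the arrow. The methyl group and the propyl group take no part in the bonds that change.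

As drawn, from left to right, this step is a 1,3-silyl shift of an allylsilane.

Compare the two sides. Si6-C4 forms. Si6-C9 breaks. C3-C4 drops to a single bond, and C9-C3 rises to a double bond. That much the drawing gives; what it leaves open is how the energy and the distances run.

Barriers are counted from the minimum at the reactant end of the path; unless something else is named they are given in electronic energy, in the gas phase, at B3LYP-D3(BJ)/def2-SVP. Bond orders are Wiberg bond orders in the IAO basis.

Take Si6, the atom that changes partners. How far does it stand from C4 and from C9 where the stretch of changing bonds opens? At 1% of the stretch of the path in which the bonds change the electronic energy at B3LYP-D3(BJ)/def2-SVP in the gas phase is 24.9 kcal/mol above the minimum at the reactant end of the path, with Si6-C4 at 2.78 Å (bond order 0.04), Si6-C9 at 1.94 Å (0.81).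

Stay with Si6 and its two carbons, C4 and C9. Where does the transition state lie? The transition state comes at 50% of the stretch of the path in which the bonds change. How high does it stand? The calculation gives a barrier of 52.4 kcal/mol in electronic energy above the minimum at the reactant end of the path at B3LYP-D3(BJ)/def2-SVP in the gas phase. Beside it stands a barrier of 50.3 kcal/mol in electronic energy above the minimum at the reactant end of the path at ωB97M-V/def2-TZVP//B3LYP-D3(BJ)/def2-SVP in the gas phase.

And the bonds at Si6: how far has their change in bond order come at that point? The two forming and breaking bonds have made 50% of their change in bond order at the transition state, on average: by that measure (under 40% early, over 60% late) it is central; where it lies on the way, in per cent of the stretch, is another measure. The path runs in one stage.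

Turn to C4, the carbon that receives Si6. How far does Si6 stand from C4 and from C9 toward the close of the stretch? At 97% of the stretch of the path in which the bonds change the electronic energy at B3LYP-D3(BJ)/def2-SVP in the gas phase is 25.9 kcal/mol above the minimum at the reactant end of the path, with Si6-C4 at 1.96 Å (bond order 0.78), Si6-C9 at 2.82 Å (0.04). The point at 97% of that stretch is not the path's end: its energy stands 21.7 kcal/mol above the minimum at the product end of the path. The step as drawn carries a 4.2 kcal/mol reaction energy in electronic energy between the minima at the two ends of the path at B3LYP-D3(BJ)/def2-SVP in the gas phase.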